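`C1COC([C:9]#[CH:1])O1.C1CO[BH:5]O1`

C1 is the terminal carbon of the triple bond and bears one hydrogen; its neighbour C9 bears a ring carbon that stands between two oxygen atoms. B5 stands between two oxygen atoms of its own ring and carries H5. The reaction as drawn is `C1COC([C:9]#[CH:1])O1.C1CO[BH:5]O1>>C1COC(/[CH:9]=[CH:1]/[B:5]2OCCO2)O1`. Each partner holds a five-membered ring with two oxygen atoms and two methylene groups.

As drawn, from left to right, this step is a hydroboration of an alkyne by a free monomeric borane, boron and hydrogen adding to one side over four centres.

Comparing the two sides of the drawing, two bonds form and one breaks: C1-B5 and C9-H5 are new, and B5-H5 is lost. C1-C9 is drawn triple on the reactant side and double on the product side. Boron ends up on the terminal carbon C1, and H5 ends up on C9, the carbon that bears the ring. Neither ring opens as drawn: the ring carbon stays on C9, and both oxygen atoms stay on B5. C1 keeps its own hydrogen, so each of C1 and C9 carries one hydrogen on the product side.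

What follows is electronic energy at B3LYP-D3(BJ)/def2-SVP in the gas phase, with each barrier counted from the complex of the two partners, wherever nothing else is named. By bond order is meant the Wiberg bond order in the IAO basis, by charge the IAO charge. The path has a single stage.

What the drawing leaves open is where the energy maximum stands on the way from one side to the other, how far the bonds have moved there, and how much energy lies between the two ends. The atoms to watch along the path are C1, B5, C9 and H5. 2% of the way along the stretch of the path in which the bonds change, the electronic energy at B3LYP-D3(BJ)/def2-SVP in the gas phase lies 21.0 kcal/mol above the complex of the two partners; C1-B5 measures 2.35 Å (bond order 0.13), C9-H5 measures 2.29 Å (0.00), B5-H5 measures 1.20 Å (0.92).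

Where on the stretch of bond change does the transition state lie? 41% of the stretch of the path in which the bonds change lies before the transition state. How far have the three forming and breaking bonds come there? The three forming and breaking bonds have made 33% of their change in bond order at the transition state, on average: by that measure (under 40% early, over 60% late) it is early; where it lies on the way, in per cent of the stretch, is another measure. How high is that saddle point? In the calculation the saddle point stands at a barrier of 37.4 kcal/mol at B3LYP-D3(BJ)/def2-SVP in the gas phase, in electronic energy, above the complex of the two partners. Beside it stands a barrier of 37.3 kcal/mol at ωB97M-V/def2-TZVP//B3LYP-D3(BJ)/def2-SVP in the gas phase, in electronic energy, above the complex of the two partners.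

The next atom to look at is H5, bonded to B5 on the reactant side and to C9 on the product side. 50% of the way along the stretch of the path in which the bonds change, the electronic energy at B3LYP-D3(BJ)/def2-SVP in the gas phase lies 32.2 kcal/mol above the complex of the two partners; C1-B5 measures 1.67 Å (bond order 0.69), C9-H5 measures 1.42 Å (0.39), B5-H5 measures 1.34 Å (0.45). At 50% of that stretch the path is not yet at its end: the energy there lies 81.8 kcal/mol above the minimum at the product end of the path. The calculation gives a reaction energy of -49.6 kcal/mol at B3LYP-D3(BJ)/def2-SVP in the gas phase, in electronic energy, between the minima at the two ends of the path.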